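`CC[C:8]#[N+:1][CH2-:9].C[C:6](C)=[CH:7]C(F)(F)F`

Let us start at C7, the one position we vary, and write on the board the groups we try there: trifluoromethyl, nitro, trifluoromethoxy, ethyl and trifluoroacetyl. We take the trifluoromethyl member as our drawing: `CC[C:8]#[N+:1][CH2-:9].C[C:6](C)=[CH:7]C(F)(F)F>>CC[C:8]1=[N:1][CH2:9][C@@H:7](C(F)(F)F)[C:6]1(C)C`. On the left stands the partner common to all five, `CC[C:8]#[N+:1][CH2-:9]`. It has a methylene end at C9 joined to N1, and N1 is triple-bonded to C8, which carries an ethyl chain of its own. Beside it stands the alkene `C[C:6](C)=[CH:7]C(F)(F)F`, where C6 bears two methyl groups and C7 bears one hydrogen and the group we vary.

Now let us read what the drawing demands of every member. C8-C6 forms and C9-C7 forms in the same step. C6-C7 drops to a single bond. The product `CCC1=NC[C@@H](C(F)(F)F)C1(C)C` holds a five-membered ring with one nitrogen in it and a carbon-nitrogen double bond. Walking around that ring, we find the varied group on the carbon next to the methylene carbon, and the two methyl groups on the carbon next to the ring's double bond.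

Here are the other four alkenes, side by side: `C[C:6](C)=[CH:7][N+](=O)[O-]` for nitro, `C[C:6](C)=[CH:7]OC(F)(F)F` for trifluoromethoxy, `CC[CH:7]=[C:6](C)C` for ethyl and `C[C:6](C)=[CH:7]C(=O)C(F)(F)F` for trifluoroacetyl. Everything that differs hangs directly on C7, one of the two carbons of the reacting double bond. The partner, the two methyl groups and the ring that closes are the same throughout.

How shall we sort the five from the drawings alone? One way goes by the atom that ties the group to C7. That atom is carbon in the trifluoromethyl, ethyl and trifluoroacetyl members, nitrogen in the nitro member and oxygen in the trifluoromethoxy member. A second way goes by fluorine: the trifluoromethyl, trifluoromethoxy and trifluoroacetyl groups each hold three fluorines, and the nitro and ethyl groups hold none. In the trifluoromethoxy group an oxygen stands between C7 and the carbon that bears the fluorines. A third way goes by a further double bond: the nitro and trifluoroacetyl groups each have a double bond to oxygen on the atom attached to C7. The ethyl group holds carbon and hydrogen alone.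

With the five sorted, we can put the open question on the board. How high is the barrier for each group, and what else changes from member to member along with it?

Before we write any energy down, let us fix the terms: the level is ωB97M-V/def2-TZVP//B3LYP-D3(BJ)/def2-SVP in the gas phase, the energies are given in electronic energy and a barrier is counted from the separated molecules, unless something else is named. The calculation arranges our five alkenes in rising order of the barrier in electronic energy above the separated molecules at ωB97M-V/def2-TZVP//B3LYP-D3(BJ)/def2-SVP in the gas phase: the trifluoroacetyl member, -2.6 kcal/mol; the nitro member, 0.5 kcal/mol; the trifluoromethyl member, 3.6 kcal/mol; the trifluoromethoxy member, 8.4 kcal/mol; the ethyl member, 9.6 kcal/mol. That list covers a range of 12.2 kcal/mol between the lowest and the highest value of the barrier in electronic energy above the separated molecules at ωB97M-V/def2-TZVP//B3LYP-D3(BJ)/def2-SVP in the gas phase in the series.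

Now we go to the transition state itself, and we fix our terms once more: by bond order is meant the Wiberg bond order in the IAO basis, by charge the IAO charge, at B3LYP-D3(BJ)/def2-SVP. How far has the reaction come at that point? The transition state is early in all five members. Let us put figures on that. Take the nitro and trifluoroacetyl alkenes: on average the two forming bonds stand at 20% of their change in bond order at the transition state of the nitro member, and on average the two forming bonds stand at 17% of their change in bond order at the transition state of the trifluoroacetyl member. For the other three, on average the two forming bonds stand at 22% of their change in bond order at the transition state of the trifluoromethyl member, on average the two forming bonds stand at 25% of their change in bond order at the transition state of the trifluoromethoxy member, and on average the two forming bonds stand at 24% of their change in bond order at the transition state of the ethyl member.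

How evenly do the two new bonds change? In rising order of the synchronicity at the transition state: the trifluoroacetyl member, 0.53; the nitro member, 0.63; the trifluoromethyl member, 0.88; the trifluoromethoxy member, 0.98, and the ethyl member, 1.00, about the same. Which of the two has come further, member by member? At the transition state of the trifluoroacetyl member, C8-C6 is further along than C9-C7, and C8-C6 is further along than C9-C7 at the transition state of the nitro member. Two further members go on the board here: at the transition state of the trifluoromethoxy member, C8-C6 and C9-C7 are about equally far along, and at the transition state of the ethyl member, C9-C7 and C8-C6 are about equally far along. The trifluoroacetyl member also has a shape of its own to note: s-cis, with the oxygen of the non-reacting carbonyl group on the same side of its bond to C7 as the double bond C6-C7.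

That leaves the two carbons of the alkene, the atoms where the new bonds arrive. We begin at C7, the carbon that carries the group. In rising order of the charge on C7 at the transition state: the trifluoromethyl member, -0.28 e, and the trifluoroacetyl member, -0.27 e, about the same; the ethyl member, -0.18 e, and the nitro member, -0.18 e, about the same; the trifluoromethoxy member, -0.04 e. Does the charge on C7 go along with the barrier?

Among the five members, in six of the eight pairs that differ in both, the lower barrier in electronic energy above the separated molecules at ωB97M-V/def2-TZVP//B3LYP-D3(BJ)/def2-SVP in the gas phase goes with the more negative charge on C7 at the transition state, in the other two with the less negative; in two further pairs the barrier differs though that charge does not.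

Now we cross to C6, the carbon with the two methyl groups. In rising order of the charge on C6 at the transition state: the trifluoromethoxy member, 0.01 e, and the ethyl member, 0.02 e, about the same; the trifluoromethyl member, 0.05 e, and the nitro member, 0.07 e, about the same; the trifluoroacetyl member, 0.10 e. Does the charge on C6 go along with the barrier?

Among the five members, in every pair that differs in both, the lower barrier in electronic energy above the separated molecules at ωB97M-V/def2-TZVP//B3LYP-D3(BJ)/def2-SVP in the gas phase goes with the more positive charge on C6 at the transition state; in two further pairs the barrier differs though that charge does not.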